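`C[C:7](=[O:4])[SiH2:5]c1ccc(C#N)cc1`

Which bonds change in this step, between which labelled atoms, and what barrier does the calculation give for it? A methyl group sits on the carbonyl carbon C7 and a para-cyanophenyl ring on the silicon atom Si5 in the reaction `C[C:7](=[O:4])[SiH2:5]c1ccc(C#N)cc1>>C[C:7][O:4][SiH2:5]c1ccc(C#N)cc1`. As drawn, from left to right, this step is a 1,2-shift of silicon from carbon to oxygen in an acylsilane.

In the reactant `C[C:7](=[O:4])[SiH2:5]c1ccc(C#N)cc1`, C7 carries three groups: the methyl group, O4 through a double bond, and Si5 through a single bond. The methyl group, C7 and O4 make up an acetyl group. Si5 carries four neighbours: C7, a carbon of the ring and two hydrogens. O4 is bonded to C7 alone. The ring is a six-membered benzene ring, and the cyano group stands on the ring carbon opposite the one that bears silicon. Both sides of the reaction are neutral, with no formal charge on any atom.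

Three bonds change, all among the atoms C7, O4 and Si5. Si5-C7 breaks. Si5-O4 forms as a new bond. C7-O4 drops to a single bond. The methyl group, the two hydrogens on Si5, the ring and the cyano group keep their bonds. New in the product `C[C:7][O:4][SiH2:5]c1ccc(C#N)cc1` is the link from C7 through O4 to Si5: O4 now bears C7 and Si5, Si5 bears O4 in the place of C7, and C7 bears the methyl group and O4, a carbene carbon as drawn, with no hydrogen on it.

Both barriers are electronic energies in the gas phase, counted from the reactant at its lowest located minimum, on geometries from B3LYP-D3(BJ)/def2-SVP. 34.8 kcal/mol at B3LYP-D3(BJ)/def2-SVP, 26.9 kcal/mol at ωB97M-V/def2-TZVP: this step's barrier moves by -7.9 kcal/mol between the two. The class's own record, 43 steps computed alike: a median move of -7.1 kcal/mol, eight of ten from -7.8 kcal/mol to -6.7 kcal/mol: this step lies under the lower end of that span. For a next step of this class computed alike: add the class's median to the barrier at B3LYP-D3(BJ)/def2-SVP and allow for 0.7 kcal/mol: in eight of ten or more of these steps the sum lay that near the barrier at ωB97M-V/def2-TZVP. This step's own sum, 27.7 kcal/mol, misses its barrier at ωB97M-V/def2-TZVP by 0.8 kcal/mol: more than the allowance; without the median added the miss is 7.9 kcal/mol; this step is one of the 43 steps counted.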